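What happens to the atoms in `c1cc([C@H:7]([CH:3]=[CH2:8])[O:5][C:4]#[N:1])co1>>c1cc(/[CH:7]=[CH:3]/[CH2:8][N:1]=[C:4]=[O:5])co1`, and how high is the barrier of this step?

Good question; let us start with the left side and go group by group. The carbon to look at is C7: it carries one hydrogen, the furan ring, the vinyl group made of C3 and C8, and the oxygen O5. Four different groups stand on it, so C7 is a stereocentre in the reactant, `[CH2:8]=[CH:3][C@H:7]([O:5][C:4]#[N:1])c1ccoc1`. O5 links C7 to C4, and C4 is tied to N1 by a triple bond; O5, C4 and N1 make up the cyanate group. C8 is the open end of the vinyl group, a methylene carbon with a double bond to C3. The furan ring has five ring atoms, one of them oxygen, and it is joined to C7 through one of its carbons.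

Now the right side, `[O:5]=[C:4]=[N:1][CH2:8]/[CH:3]=[CH:7]/c1ccoc1`. The furan ring is unchanged as drawn. C7 now has a double bond to C3, drawn trans, and the stereocentre is gone. C8 is a methylene carbon bonded to N1, and N1, C4 and O5 form an isocyanate group.

Read the two sides against each other and the changes come out atom by atom. N1-C8 forms. O5-C7 breaks. C4-O5 rises to a double bond, and C7-C3 rises to a double bond. C3-C8 drops to a single bond, and the triple bond N1-C4 becomes a double bond. The three-atom chain has moved from one end of the allyl unit to the other: oxygen held it at C7, nitrogen holds it at C8. At the transition state the reacting atoms form a ring of six atoms, running N1, C4, O5, C7, C3, C8 and back to N1.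

Each number in a solvent rests on single points at the gas-phase geometries, in electronic energy at B3LYP-D3(BJ)/def2-SVP, and is set against the gas phase; the barrier is counted from the minimum at the reactant end of the path; up to 0.5 kcal/mol counts as about the same.

For this rearrangement the calculation gives a barrier of 8.7 kcal/mol in the gas phase.

Acetonitrile lowers the barrier by 3.8 kcal/mol in the conductor-like model and lowers it by 4.5 kcal/mol in SMD.

Toluene lowers the barrier by 2.0 kcal/mol in the conductor-like model and lowers it by 2.3 kcal/mol in SMD.

Of the two solvents in the conductor-like model, acetonitrile gives the lower barrier, by 1.8 kcal/mol.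

By charge is meant the IAO charge.

The labelled atoms, as drawn, are N1, C4 and O5 of the cyanate group and C7, C3 and C8 of the allyl unit: at them N1-C8 forms, O5-C7 breaks, C4-O5 and C7-C3 rise to double bonds, N1-C4 goes from triple to double, and C3-C8 drops to a single bond.

The labelled atoms bear 0.11 e more charge, whatever its sign, at the transition state than at the reactant end of the path.

Take 100 steps computed alike whose labelled atoms bear over 0.10 e more charge, signs aside, at the transition state: acetonitrile in the conductor-like model lowers the barrier in 64 of them, leaves it about the same in 21 and raises it in 15; this step is among the 64 with the lower barrier; in SMD acetonitrile lowers this step's barrier.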